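A: The forecaster could see the structures and the bonds that change, and it could see no number of the calculation. The step as drawn: `O=[N+]([O-])[C@H]1C[C@H:7]2[CH:8]=[N:4][C@@H:6]1[N:3]=[N:2]2>>O=[N+]([O-])[C@H]1C[CH:7]=[CH:8][N:4]=[CH:6]1.[N:2]#[N:3]`.

B: What stands on the left?

A: A bicyclic molecule built on a six-membered ring. N2 and N3 are joined by a double bond and bridge C7 and C6. A nitro group sits on the carbon next to C6, a methylene group stands beside C7, and N4 is double-bonded to C8.

B: And on the right?

A: C7-N2 and N3-C6 break, C7-C8 and C6-N4 gain double-bond character, N2-N3 rises to a triple bond, and N4-C8 drops to a single bond. N2 and N3 leave as dinitrogen. The step drawn here, read from left to right, is a retro-Diels-Alder loss of dinitrogen from the bicyclic adduct of an azine and an alkene.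

B: What did the forecaster make of the height of the barrier?

A: The forecaster reasoned that the departing fragment was already preorganized and that the product was strongly stabilized. It expected an easy loss of dinitrogen for those reasons.

B: And the lengths?

A: It expected N3-C6 to be the longer of the two at the transition state. The forecaster reasoned that the flanking N4 would give that bond more stabilization on stretching. That stabilization should come through developing conjugation with the carbon-nitrogen double bond. C7-N2 should lag a little beside its plain methylene neighbor. Both bonds were expected to stretch only modestly beyond normal single-bond lengths.

B: The look of the saddle point?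

A: The forecaster expected it to lie early. It reasoned that the reaction was strongly exergonic and that the product geometry was reached mainly by stretching already weak bonds.

B: Now the calculation. What marks the saddle point?

A: The search ends on a structure with a single imaginary frequency of 501i cm-1. C7-N2 makes up 56% of the stretching of the two breaking bonds in the imaginary mode, and N3-C6 makes up 44% of the stretching of the two breaking bonds in the imaginary mode.

B: Take C7-N2.

A: The optimised structure has C7-N2 measuring 1.51 Å at the reactant end of the path and C7-N2 measuring 1.84 Å at the transition state. The forecast of 2.05 Å for C7-N2 came out 0.21 Å too long.

B: And N3-C6?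

A: For this bond the calculation has N3-C6 measuring 1.51 Å at the reactant end of the path and N3-C6 measuring 1.80 Å at the transition state. The forecast of 2.15 Å for N3-C6 came out 0.35 Å too long. N3-C6 at the transition state, 1.80 Å, is shorter than C7-N2, 1.84 Å.

B: On to the energies. What does the whole step release?

A: Unless something else is named, an energy here is a free energy (harmonic, 1 atm) at ωB97M-V/def2-TZVP on geometries from B3LYP-D3(BJ)/def2-SVP in the gas phase, and a barrier is counted from the minimum at the reactant end of the path. Across the step the calculation yields a reaction energy in free energy (harmonic, 1 atm) between the minima at the two ends of the path at ωB97M-V/def2-TZVP//B3LYP-D3(BJ)/def2-SVP in the gas phase that comes to -43.8 kcal/mol.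

B: And the barrier, method by method?

A: With the saddle point and the minima on both sides kept as optimised at B3LYP-D3(BJ)/def2-SVP, the barrier in free energy (harmonic, 1 atm) above the minimum at the reactant end of the path in the gas phase comes to 4.7 kcal/mol at B3LYP-D3(BJ)/def2-SVP, 4.6 kcal/mol at B3LYP-D3(BJ)/6-31G(d), 7.1 kcal/mol at M06-2X/def2-TZVP, 8.4 kcal/mol at ωB97X-D/def2-TZVP and 8.4 kcal/mol at ωB97M-V/def2-TZVP. The blind forecast of 24.0 kcal/mol for the barrier in free energy (harmonic, 1 atm) above the minimum at the reactant end of the path at ωB97M-V/def2-TZVP//B3LYP-D3(BJ)/def2-SVP in the gas phase came out 15.6 kcal/mol too high.

B: How far have the breaking bonds come at that structure?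

A: The bond orders are of Wiberg's kind, in the IAO basis and the charges are IAO charges, at B3LYP-D3(BJ)/def2-SVP. The bond order of C7-N2 at the transition state, 0.57, and that of N3-C6, 0.58, are about the same. The bridge shows a bond order of 2.34 for N2-N3 at the transition state. In the ring the structure carries a bond order of 1.24 for C7-C8, a bond order of 1.28 for C6-N4 and a bond order of 1.58 for N4-C8.

B: And the charges on the atoms of the breaking bonds?

A: The bridge atoms show a charge of -0.09 e on N2 at the reactant end of the path and a charge of -0.05 e on N2 at the transition state, then a charge of -0.11 e on N3 at the reactant end of the path and a charge of -0.07 e on N3 at the transition state. On the ring side stand a charge of -0.08 e on C7 at the reactant end of the path and a charge of -0.10 e on C7 at the transition state. Its partner has a charge of 0.04 e on C6 at the reactant end of the path and a charge of 0.04 e on C6 at the transition state.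

B: What of the course of the path?

A: Along the path the bonds change in one stage. Along the path C7-N2 and N3-C6 change together, and the structure has a synchronicity of 0.97 at the transition state. At the transition state, C7-N2 and N3-C6 are about equally far along. Bond by bond, C7-N2 has made 39% of its change in bond order at the transition state, and N3-C6 has made 37% of its change in bond order. On average the two breaking bonds stand at 38% of their change in bond order. The blind forecast that the transition state would be early holds: the saddle point is early.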